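`COC(=O)[C:2]#[N+:9][S-:3].COC(=O)[C:5]#[C:1]c1ccccc1`

Question: which bonds change when the sulfur-bearing partner meets the phenyl-substituted alkyne, and how high is the barrier of that step?

In the sulfur-bearing partner, C2 carries a methyl ester group and is joined by a triple bond to N9, and N9 is joined to S3, the end atom of the chain. N9 bears the formal positive charge and S3 the formal negative charge. The other partner is an alkyne: C5 carries a second methyl ester group, C1 carries a phenyl ring, and the triple bond C5-C1 joins them. The reaction as drawn is `COC(=O)[C:2]#[N+:9][S-:3].COC(=O)[C:5]#[C:1]c1ccccc1>>COC(=O)[c:2]1[n:9][s:3][c:1](-c2ccccc2)[c:5]1C(=O)OC`.

The chain has two ends, C2 and S3, and the alkyne offers two carbons, C5 and C1. Joining end to end closes a ring of five atoms, which runs C2, N9, S3, C1, C5 in the product. The labels give the pairing: C2-C5 is a new bond and S3-C1 is a new bond, so two bonds form. The ester-bearing carbon C5 is thus bonded to the ester-bearing carbon C2, which places the two ester groups on neighbouring ring atoms. The phenyl ring stands on C1, the ring atom next to sulfur. Drawn triple in the partners, C2-N9 and C5-C1 are ring bonds of the product. N9 and S3 carry no formal charge there. Every atom of both partners is still present in the product, and nothing leaves. What remains to be answered is the height of the barrier.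

Each number in a solvent rests on single points at the gas-phase geometries, in electronic energy at B3LYP-D3(BJ)/def2-SVP, and is set against the gas phase; the barrier is counted from the complex of the two partners; up to 0.5 kcal/mol counts as about the same. For this step the calculation gives a barrier of 15.3 kcal/mol in the gas phase. With the conductor-like model, acetonitrile lowers the barrier by 0.9 kcal/mol; toluene lowers it by 0.5 kcal/mol: the second counts as about the same as in the gas phase. With SMD, acetonitrile lowers the barrier by 0.9 kcal/mol; toluene lowers it by 0.4 kcal/mol: the second counts as about the same as in the gas phase. Which of the two continuum models is used, the conductor-like one or SMD, moves the barrier by no more than 0.5 kcal/mol for either solvent. By charge is meant the IAO charge. The labelled atoms are C2, N9 and S3 of the sulfur-bearing partner and C5 and C1 of the alkyne, and the bonds that change at them are the new bonds C2-C5 and S3-C1 and the ring bonds C2-N9 and C5-C1, triple as drawn in the partners. At the transition state the labelled atoms bear 0.15 e more charge, signs aside, than at the reactant end of the path. Take 100 steps computed alike whose labelled atoms bear over 0.10 e more charge, signs aside, at the transition state: acetonitrile in the conductor-like model lowers the barrier in 64 of them, leaves it about the same in 21 and raises it in 15; this step is among the 64 with the lower barrier; in SMD acetonitrile lowers this step's barrier.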